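I read the drawing: `COC[C:9](COC)=[C:7]=O.C[C:3]#[CH:6]>>COC[C:9]1(COC)[C:7](=O)[C:3](C)=[CH:6]1`. C9 carries two methoxymethyl groups. C9 is double-bonded to C7, and C7 holds the oxygen. On the other partner, C3 bears a methyl group and C6 bears one hydrogen. C3 and C6 share a triple bond. Two bonds must form: C9-C6 and C7-C3. C9-C7 drops to a single bond, and C3-C6 drops to a double bond. The product holds a four-membered ring. The step drawn here, read from left to right, is a [2+2] cycloaddition of a ketene with an alkyne to a cyclobutenone.

How high is the climb? The forecaster reasoned that the two methoxymethyl groups would make the ketene a less aggressive electrophile. It thought the methyl on C3 would help the polarization of the transition state only modestly. The forecaster expected the groups on C9 to raise the barrier somewhat. And the energy of the whole step? The forecaster reasoned that two pi bonds would be traded for two sigma bonds. It argued that the new ring double bond would gain from conjugation to the ketone. The four-membered ring should stand against that gain. The forecaster concluded that the step would run clearly downhill.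

Now I fix my terms. Energies are given in electronic energy at ωB97M-V/def2-TZVP//B3LYP-D3(BJ)/def2-SVP in the gas phase, unless something else is named, and a barrier is counted from the separated molecules. I start from the bare saddle point, and the calculation gives a 32.3 kcal/mol barrier in electronic energy above the separated molecules at ωB97M-V/def2-TZVP//B3LYP-D3(BJ)/def2-SVP in the gas phase. The blind forecast of 30.0 kcal/mol for the barrier in electronic energy above the separated molecules at ωB97M-V/def2-TZVP//B3LYP-D3(BJ)/def2-SVP in the gas phase came out 2.3 kcal/mol too low.

I go on to the next kind of energy. With vibrations at their zero point, I write down a 32.9 kcal/mol barrier in electronic energy with zero-point energy above the separated molecules at ωB97M-V/def2-TZVP//B3LYP-D3(BJ)/def2-SVP in the gas phase. The next term is the heat taken up at constant pressure in going from the starting point to the saddle point. Here I note a 32.1 kcal/mol barrier in enthalpy above the separated molecules at ωB97M-V/def2-TZVP//B3LYP-D3(BJ)/def2-SVP in the gas phase.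

I go one kind further. I record a 44.9 kcal/mol barrier in free energy (harmonic, 1 atm) above the separated molecules at ωB97M-V/def2-TZVP//B3LYP-D3(BJ)/def2-SVP in the gas phase. Going from electronic energy to free energy (harmonic, 1 atm) at B3LYP-D3(BJ)/def2-SVP in the gas phase raises the barrier, counted from the separated molecules, by 12.6 kcal/mol. Now the low modes. Their treatment gives a 44.9 kcal/mol barrier in free energy (low modes after Grimme, 1 atm) above the separated molecules at ωB97M-V/def2-TZVP//B3LYP-D3(BJ)/def2-SVP in the gas phase. Then I switch the standard state and note a 43.0 kcal/mol barrier in free energy (low modes after Grimme, 1 M) above the separated molecules at ωB97M-V/def2-TZVP//B3LYP-D3(BJ)/def2-SVP in the gas phase.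

Now I move the zero. The two partners can sit together in a minimum at the reactant end of the path. I count from there and get a 35.0 kcal/mol barrier in electronic energy above the complex of the two partners at ωB97M-V/def2-TZVP//B3LYP-D3(BJ)/def2-SVP in the gas phase. In free energy, the same count comes to a 36.7 kcal/mol barrier in free energy (low modes after Grimme, 1 atm) above the complex of the two partners at ωB97M-V/def2-TZVP//B3LYP-D3(BJ)/def2-SVP in the gas phase. I still want the gap between the two zeros.

Counted from the complex of the two partners the barrier in electronic energy at B3LYP-D3(BJ)/def2-SVP in the gas phase is 4.6 kcal/mol higher than counted from the separated molecules. Keep basis-set superposition in mind: with a double-zeta basis, partners that sit close use each other's basis functions, so the complex and the saddle point both come out a few kcal/mol too low relative to the separated molecules.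

Where does the step lead? I note a -35.6 kcal/mol reaction energy in electronic energy between the minima at the two ends of the path at ωB97M-V/def2-TZVP//B3LYP-D3(BJ)/def2-SVP in the gas phase. I also have a -40.6 kcal/mol reaction energy in electronic energy between the separate, relaxed molecules of the two sides at ωB97M-V/def2-TZVP//B3LYP-D3(BJ)/def2-SVP in the gas phase. The blind forecast of -40.0 kcal/mol for the reaction energy in electronic energy between the separate, relaxed molecules of the two sides at ωB97M-V/def2-TZVP//B3LYP-D3(BJ)/def2-SVP in the gas phase came out 0.6 kcal/mol too high, which counts as a hit.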